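In `CC(C)(C)[C:5]1=[CH:1][C@@H:3]2[CH:10]=[CH:6][C@H:9]1[C:11](=O)[O:8]2>>O=[C:11]=[O:8].CC(C)(C)[c:5]1[cH:9][cH:6][cH:10][cH:3][cH:1]1`, the bonds that have to break are C9-C11 and C3-O8, and the product side holds no bond between atoms that are unconnected in the reactant. As drawn, from left to right, this step is a retro-Diels-Alder loss of carbon dioxide from the bicyclic adduct of a 2-pyrone and an alkyne. The reactant is a bicycle with bridgeheads C3 and C9, each bearing one hydrogen. Three bridges join them: C1 and C5, doubly bonded to each other; C10 and C6, also doubly bonded to each other; and the lactone bridge, in which C11 carries a carbonyl oxygen and is bonded to C9, while O8 is bonded to C3. C1 bears a hydrogen, and the tert-butyl group stands on C5, the ring neighbour of C9. The two carbon bridges and the bridgeheads make up a six-membered ring, which is the benzene ring of tert-butylbenzene on the product side. The other product, carbon dioxide, consists of C11, O8 and the carbonyl oxygen, and O8-C11 rises to a double bond. C9-C6, C9-C5, C10-C3 and C3-C1, single in the reactant, gain double-bond character in the benzene ring, and C6-C10 and C5-C1, double in the reactant, become ring bonds of the same kind. By reaction energy is meant the difference between the separate, relaxed molecules of the two sides; electronic energies in the gas phase are used throughout; one set of geometries, optimised at B3LYP-D3(BJ)/def2-SVP, serves both levels. The reaction energy of this step is -50.7 kcal/mol at B3LYP/def2-SVP, -44.8 kcal/mol at B3LYP-D3(BJ)/def2-SVP; the shift is +5.9 kcal/mol. Within the class, over 367 counted steps, the shift has a median of +5.7 kcal/mol, eight of ten from +5.4 kcal/mol to +6.4 kcal/mol; this step is among those counted and lies inside that span. Given a further step of the class, the class's rule gives its reaction energy at B3LYP-D3(BJ)/def2-SVP as the one at B3LYP/def2-SVP plus 5.7 kcal/mol, with a margin of 0.7 kcal/mol, as far as that span reaches from the median; the margin is on the shift between the two levels alone, not on how accurate either level is. On this step: -50.7 kcal/mol plus 5.7 kcal/mol gives -45.0 kcal/mol, against -44.8 kcal/mol at B3LYP-D3(BJ)/def2-SVP; 0.2 kcal/mol apart, inside the margin.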